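In `C[C:5]1(C)[O:8][CH:9]=[C:1]1C1OCCO1>>C[C:5](C)=[C:1](C1OCCO1)[CH:9]=[O:8]` the one bond that has to break is O8-C5, and no bond forms between atoms that were apart. The drawing asks for more: O8-C9 rises to a double bond, C1-C5 rises to a double bond, and C9-C1 drops to a single bond. The drawn reactant holds a four-membered ring carrying a five-membered ring with two oxygen atoms. That second ring sits on C1, two methyl groups sit on C5, and C9 carries one hydrogen.

The step drawn here, read from left to right, is a four-electron ring opening of a 2H-oxete.

A sceptic wants several things settled before accepting any account of this step. Does O8-C5 give way while the other bonds stay unchanged, or do they all move at once? How long is O8-C5 at the saddle point? The optimised reactant has an O8-C5 distance of 1.50 Å at the reactant end of the path, and the transition state has an O8-C5 distance of 2.11 Å at the transition state.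

How much of that bond survives there? The bond orders are of Wiberg's kind, in the IAO basis and the charges are IAO charges, at B3LYP-D3(BJ)/def2-SVP. The saddle point carries a bond order of 0.40 for O8-C5 at the transition state, and O8-C5 has covered 59% of the way to its product bond order. What of the neighbouring bonds in the ring? The same structure shows a bond order of 1.41 for O8-C9, a bond order of 1.14 for C1-C5 and a bond order of 1.47 for C9-C1. Where does that place the saddle point between reactant and product, and does the path pause anywhere? The saddle point is central, and along the path the bonds change in one stage.

Does charge gather on the ends of the breaking bond? The oxygen end shows a charge of -0.38 e on O8 at the reactant end of the path against a charge of -0.47 e on O8 at the transition state. The carbon end shows a charge of 0.26 e on C5 at the reactant end of the path against a charge of 0.29 e on C5 at the transition state.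

How high is the climb, and how much does the answer depend on the method chosen? The level is ωB97M-V/def2-TZVP//B3LYP-D3(BJ)/def2-SVP in the gas phase, the energies are given in electronic energy and a barrier is counted from the minimum at the reactant end of the path, unless something else is named. Across the methods tried, the barrier in electronic energy above the minimum at the reactant end of the path in the gas phase, always with the saddle point and the minima on both sides as optimised at B3LYP-D3(BJ)/def2-SVP, comes to 23.1 kcal/mol at B3LYP-D3(BJ)/def2-SVP, 21.2 kcal/mol at B3LYP-D3(BJ)/def2-TZVP, 29.2 kcal/mol at M06-2X/6-311+G(d,p), 26.9 kcal/mol at PBE0-D3(BJ)/def2-SVP and 26.8 kcal/mol at ωB97M-V/def2-TZVP. Does a surrounding medium move that figure? For a polar one, at B3LYP-D3(BJ)/def2-SVP, in electronic energy, the SMD (solvation model based on density) continuum model of acetonitrile in place of the gas phase lowers the barrier, counted from the reactant at its lowest located minimum, by 1.5 kcal/mol. For toluene, at B3LYP-D3(BJ)/def2-SVP, in electronic energy, the SMD (solvation model based on density) continuum model of toluene in place of the gas phase moves the barrier, counted from the reactant at its lowest located minimum, by 0.7 kcal/mol: the two values count as about the same.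

Where does the step end? The path closes with a -17.4 kcal/mol reaction energy between the minima at the two ends of the path, in electronic energy at ωB97M-V/def2-TZVP//B3LYP-D3(BJ)/def2-SVP in the gas phase.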